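I start with what is drawn. `C[Si](C)(C)[N:1]=[N+:9]=[N-:6].c1cc([C:4]#[CH:2])ccn1>>C[Si](C)(C)[n:1]1[n:9][n:6][c:4](-c2ccncc2)[cH:2]1` is one reaction, and `FC(F)(F)c1ccc([N:1]=[N+:9]=[N-:6])cc1.c1cc([C:4]#[CH:2])ccn1>>FC(F)(F)c1ccc(-[n:1]2[n:9][n:6][c:4](-c3ccncc3)[cH:2]2)cc1` is the other. The azide is `C[Si](C)(C)[N:1]=[N+:9]=[N-:6]` in one and `[N-:6]=[N+:9]=[N:1]c1ccc(C(F)(F)F)cc1` in the other. The alkyne `[CH:2]#[C:4]c1ccncc1` is common to both. N1 carries the group that varies: trimethylsilyl in one member, 4-(trifluoromethyl)phenyl in the other. I place the change directly on N1, an atom that takes on a new bond. N9 stands in the middle of the azide, and N6 is its terminal nitrogen. C2 is the terminal alkyne carbon, with its hydrogen. C4 carries the pyridine ring. N1-C2 forms, and N6-C4 forms. Those are the two new bonds, and I commit to that reading of the drawing.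

Before any number, I set down what a forecaster made of these structures. The forecaster reasoned that the pyridine ring would leave the alkyne electron-poor. It reasoned that the barrier would depend on how high the azide's occupied orbital lay and how easily the azide bent. The forecaster expected the aryl group to pull that orbital down and to make bending dearer through conjugation. The forecaster expected the silyl group to push that orbital up and to make N1 a better nucleophile. The forecaster concluded that the trimethylsilyl member would have the lower barrier. It also guessed the size of that gap.

Barriers are counted from the separated molecules; unless something else is named they are given in electronic energy, in the gas phase, at ωB97M-V/def2-TZVP//B3LYP-D3(BJ)/def2-SVP. On the order of the two members, the blind forecast that the trimethylsilyl member would have the lower barrier does not hold: the barrier in electronic energy above the separated molecules at ωB97M-V/def2-TZVP//B3LYP-D3(BJ)/def2-SVP in the gas phase for the 4-(trifluoromethyl)phenyl member, 20.6 kcal/mol, is lower than that for the trimethylsilyl member, 21.7 kcal/mol. The blind forecast of 2.0 kcal/mol for the gap by which the trimethylsilyl member would lie below the other, both barriers taken in electronic energy above the separated molecules at ωB97M-V/def2-TZVP//B3LYP-D3(BJ)/def2-SVP in the gas phase, came out 3.1 kcal/mol too large. In the calculation, the barrier in electronic energy above the separated molecules at ωB97M-V/def2-TZVP//B3LYP-D3(BJ)/def2-SVP in the gas phase of the trimethylsilyl member lies 1.1 kcal/mol above that of the 4-(trifluoromethyl)phenyl member. I check one more pair of barriers. The barrier in electronic energy above the separated molecules at B3LYP-D3(BJ)/def2-SVP in the gas phase for the trimethylsilyl member, 16.5 kcal/mol, is higher than that for the 4-(trifluoromethyl)phenyl member, 15.1 kcal/mol.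

Now I go to the two transition states. I take N1-C2 on its own, the bond at the atom that carries the group. N1-C2 at the transition state of the 4-(trifluoromethyl)phenyl member, 2.17 Å, is longer than that bond at the transition state of the trimethylsilyl member, 2.10 Å. The terminal nitrogen N6 meets C4 at the other end of the ring. The optimised structures have N6-C4 at 2.24 Å at the transition state of the trimethylsilyl member and N6-C4 at 2.21 Å at the transition state of the 4-(trifluoromethyl)phenyl member. I hold the two bonds against each other inside each member. N1-C2 at the transition state of the trimethylsilyl member, 2.10 Å, is shorter than N6-C4, 2.24 Å. N6-C4 at the transition state of the 4-(trifluoromethyl)phenyl member, 2.21 Å, is longer than N1-C2, 2.17 Å.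

How evenly do the two bonds progress? By bond order is meant the Wiberg bond order in the IAO basis, at B3LYP-D3(BJ)/def2-SVP. N1-C2 and N6-C4 are about equally far along at the transition state of the trimethylsilyl member, and N1-C2 and N6-C4 are about equally far along at the transition state of the 4-(trifluoromethyl)phenyl member. Side by side, the two members are about the same in the share of its change in bond order that N1-C2 has made and the share of its change in bond order that N6-C4 has made, all at the transition state. On the place of the saddle point along the path, the transition state is early in both members. I turn to where the step ends. Here the reaction energy in electronic energy between the separate, relaxed molecules of the two sides at ωB97M-V/def2-TZVP//B3LYP-D3(BJ)/def2-SVP in the gas phase for the 4-(trifluoromethyl)phenyl member, -72.2 kcal/mol, is lower than that for the trimethylsilyl member, -69.3 kcal/mol.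

Does the N1-C2 distance at the transition state go along with the barrier here?

In this pair the lower barrier in electronic energy above the separated molecules at ωB97M-V/def2-TZVP//B3LYP-D3(BJ)/def2-SVP in the gas phase goes with the longer N1-C2 distance at the transition state.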